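Start with the groups you can read off the drawing: `CN=[C:9]=[N:8]C.c1ccc([C:5](=[O:6])[OH:2])nc1>>C/N=[C:9](/[NH:8]C)[O:6][C:5](c1ccccn1)=[O:2]`. Each nitrogen of the first molecule, a chain of three atoms at its core, carries a methyl group, N8 among them, and C9 is the central carbon of that chain. In the second molecule, C5 is the carboxyl carbon, attached to a pyridine ring at the ring carbon next to the ring nitrogen. And what is on that carboxyl carbon? O6 is the carbonyl oxygen, and O2 is the hydroxyl oxygen, carrying H2. As drawn, from left to right, this step is an addition of a carboxylic acid to a carbodiimide over a ring of six, giving the O-acylisourea.

Which bonds are new on the product side? There are two: N8-H2 and C9-O6. Which bond is gone? O2-H2 breaks. What becomes of the bonds between atoms that stay joined? N8-C9 drops to a single bond. O6-C5 drops to a single bond too, and C5-O2 rises to a double bond: you see the two oxygens of the acid trade roles, with O2 as the carbonyl oxygen on the product side and O6 as the link to C9. What stands on the right, then? One molecule, `C/N=[C:9](/[NH:8]C)[O:6][C:5](=[O:2])c1ccccn1`: the carbonyl group and its pyridine ring at one end of O6, C9 at the other, and N8 bearing the former H2 beside its methyl group.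

The geometries, the harmonic frequencies and the energies all come from one level, B3LYP-D3(BJ)/def2-SVP in the gas phase; throughout this class two molecules become one; for both reaction energies the reactant side's energy is taken off the product side's: a difference between the separate, relaxed molecules of the two sides. This step has an electronic reaction energy of -21.4 kcal/mol; with zero-point energy it stands at -18.7 kcal/mol: a correction of +2.7 kcal/mol. The correction is a change in zero-point energy, the energy that every vibration keeps even at absolute zero: one molecule made from two has more vibrations than the two had together. For the 22,029 computed steps of whatever class in which two molecules become one, the largest with 28 non-hydrogen atoms, the corrections have their median at +4.5 kcal/mol; +3.4 kcal/mol to +5.6 kcal/mol holds four in five; without a class to go by, the estimate is the electronic reaction energy plus 4.5 kcal/mol, give or take 1.1 kcal/mol. That count is mostly of cycloadditions, though, and a whole class of any kind can lie outside its margin. Set apart as this class, 49 counted steps show a median correction of +2.6 kcal/mol, with +2.4 kcal/mol to +2.9 kcal/mol for four in five; this step's own correction lies inside that range. To estimate the reaction energy with zero-point energy of a further step of this class, add 2.6 kcal/mol to its electronic reaction energy and allow 0.3 kcal/mol, that range's farthest reach from its median; the two margins come from how far the corrections scatter; the error of the level itself is in neither. For this step the count of molecules alone leads to -16.9 kcal/mol, the calculation to -18.7 kcal/mol: a gap of 1.8 kcal/mol, outside the count's margin of 1.1 kcal/mol. By the class's median, -21.4 kcal/mol plus 2.6 kcal/mol, the estimate for this step is -18.8 kcal/mol: a gap of 0.1 kcal/mol to the computed -18.7 kcal/mol, inside the class's margin of 0.3 kcal/mol; here the class's rule comes nearer.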